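The bonds to be made and broken are read from the labelled reaction `N#Cc1cccc(-c2ccc([C:10]3=[CH:5][C:8](=[O:6])[C:9](=[O:2])[O:1]3)cc2)c1>>N#Cc1cccc(-c2ccc([C:10]([CH:5]=[C:8]=[O:6])=[O:1])cc2)c1.[C-:9]#[O+:2]`. The step drawn here, read from left to right, is a loss of carbon monoxide from a furan-2,3-dione to an alpha-oxoketene. Two bonds break, O1-C9 and C9-C8, and the drawing marks none that forms. The reactant is a five-membered ring of O1, C9, C8, C5 and C10, with O1 as its one ring oxygen. C9 is a lactone carbonyl carbon: it stands between O1 and C8 and carries the exocyclic oxygen O2 by a double bond. C8 carries the ketone oxygen O6. C5 bears one hydrogen and is joined to C10 by the ring's carbon-carbon double bond. C10, bonded to O1, also bears a benzene ring, which carries at its para position a second benzene ring with a cyano group meta to the link between the two rings. C9 leaves with O2 as carbon monoxide, in which C9-O2 rises to a triple bond. O1 is then bonded to C10 alone, and O1-C10 rises to a double bond, the ketone of the open-chain product. C5-C10 drops to a single bond, and C8-C5 rises to a double bond. In that product C8 is doubly bonded to both C5 and O6, and C5 links this ketene unit to the ketone carbon C10. Every barrier here is an electronic energy at B3LYP-D3(BJ)/def2-SVP; a barrier is counted from the reactant at its lowest located minimum; nothing was optimised in a solvent model: the gas-phase geometries are kept, and the energy in such a model is computed on them as they are. For this step a barrier of 28.3 kcal/mol in the gas phase stands beside one of 30.2 kcal/mol in a conductor-like polarizable continuum model of toluene, a shift of +1.9 kcal/mol with the change of medium. With 368 steps of this class counted, the barrier shifts by a median of +1.7 kcal/mol, in eight of ten steps by +0.9 kcal/mol to +2.0 kcal/mol; this step is one of the counted; it lies within that span. Where a further step of this class comes in, add 1.7 kcal/mol to the value in the gas phase, and the result estimates that step's barrier in the conductor-like model of toluene, the margin being 0.8 kcal/mol, the farthest that the span runs from its median; the margin tells how well the one medium's barrier can stand in for the other's, nothing on the continuum model's accuracy. With this step's own numbers the rule reads 28.3 kcal/mol plus 1.7 kcal/mol, or 30.0 kcal/mol; computed in the conductor-like model of toluene, the barrier is 30.2 kcal/mol; the two lie 0.2 kcal/mol apart, inside the margin; with nothing added the gap would be 1.9 kcal/mol.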